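What sits on the reacting atoms, as drawn: `c1cc([C:8]#[N+:3][S-:2])ccc1C1CC1.Br[C:4]#[CH:5]>>Br[c:4]1[c:8](-c2ccc(C3CC3)cc2)[n:3][s:2][cH:5]1`. C8 carries a phenyl ring, and that ring has a cyclopropyl group at the para position, across from C8. C8 is triple-bonded to N3, N3 has a positive formal charge, and N3 is bonded to S2, a terminal sulfur with a negative formal charge. This gives a chain of carbon, nitrogen and sulfur, with the aryl group at the carbon end and no substituent at the sulfur end. The partner is bromoethyne, a two-carbon molecule: C4 bears the bromine, C5 bears the hydrogen, and a triple bond joins the two. Now the reaction itself. The ends of the chain attach to the two carbons of bromoethyne: C8-C4 forms, joining the aryl-bearing carbon to the bromine-bearing carbon, and S2-C5 forms, joining the sulfur to the hydrogen-bearing carbon. C8-N3 and C4-C5, each triple as drawn, end up as bonds of a new five-membered ring, an isothiazole made of C4, C8, N3, S2 and C5. In that ring, C4 bears the bromine, C8 the aryl group and C5 the hydrogen, and the formal charges on N3 and S2 are gone. We have computed 37 reactions of this reaction's class ourselves and counted them into a card (a summary in numbers, counted over reactions of one class); as drawn, each of them is a 1,3-dipolar cycloaddition of a nitrile sulfide to an alkyne; all of them pair a nitrile sulfide with a terminal alkyne; the card takes, of each reaction, the path that bonds the substituted carbon of the alkyne to the carbon end of the dipole. A barrier counts from the separated molecules; all energies are electronic, at ωB97M-V/def2-TZVP//B3LYP-D3(BJ)/def2-SVP in the gas phase. The card's median barrier is 11.8 kcal/mol, and eight of ten of its barriers lie between 10.7 kcal/mol and 12.5 kcal/mol. Tried on its own members, each left out in turn, the median of the others misses the calculated barrier by 0.6 kcal/mol on the mean; 100% of these estimates lie within two kcal/mol. Estimated from the other members alone, this reaction's barrier is 11.8 kcal/mol. This reaction's barrier from the calculation itself is 11.2 kcal/mol. This reaction's barrier falls inside the span of eight of ten of the card's barriers. By 0.6 kcal/mol the estimate is too high: a miss about as large as the card's mean error, 0.6 kcal/mol. At the saddle point, C8-C4: between 2.38 Å and 2.40 Å in eight of ten of the card's reactions, 2.38 Å by the card's estimate, 2.39 Å in the calculation; S2-C5: between 2.66 Å and 2.68 Å in eight of ten of the card's reactions, 2.67 Å by the card's estimate, 2.66 Å in the calculation.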